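`O=[N+]([O-])c1ccc([C:9]([O:3][CH2:7][CH:2]=[CH2:6])=[CH2:8])cc1`

What does exchanging the 4-nitrophenyl group on C9 for a phenoxy group do to the barrier of this rearrangement? The 4-nitrophenyl member is drawn as `O=[N+]([O-])c1ccc([C:9]([O:3][CH2:7][CH:2]=[CH2:6])=[CH2:8])cc1>>O=[N+]([O-])c1ccc([C:9](=[O:3])[CH2:8][CH2:6][CH:2]=[CH2:7])cc1`, and the phenoxy member as `c1ccc(O[C:9]([O:3][CH2:7][CH:2]=[CH2:6])=[CH2:8])cc1>>c1ccc(O[C:9](=[O:3])[CH2:8][CH2:6][CH:2]=[CH2:7])cc1`. In each, C8-C6 forms and O3-C7 breaks in the same step. Across the same atoms, C9-O3 rises to a double bond and C8-C9 drops to a single bond, while C7-C2 rises to a double bond and C2-C6 drops to a single bond.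

The group on C9 is the one thing that differs between the members. C9 is bonded to both C8 and O3 and is an end of neither C8-C6 nor O3-C7: the change sits on an atom next to the two atoms that carry those bonds. How high is the barrier in each member? How far has each of the two bonds come at the transition state? What charge does C8 carry there?

For the energies that follow, unless something else is named, barriers are counted from the reactant at its lowest located minimum and given in electronic energy, in the gas phase, at ωB97M-V/def2-TZVP//B3LYP-D3(BJ)/def2-SVP. In the calculation, going from the 4-nitrophenyl member to the phenoxy member lowers the barrier in electronic energy above the reactant at its lowest located minimum at ωB97M-V/def2-TZVP//B3LYP-D3(BJ)/def2-SVP in the gas phase by 6.1 kcal/mol, from 33.9 kcal/mol to 27.8 kcal/mol. Beside these figures, the barrier in electronic energy above the reactant at its lowest located minimum at B3LYP-D3(BJ)/def2-SVP in the gas phase for the 4-nitrophenyl member, 27.9 kcal/mol, is higher than that for the phenoxy member, 22.0 kcal/mol.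

Now the transition states. For what comes here, the bond orders are of Wiberg's kind, in the IAO basis and the charges are IAO charges, at B3LYP-D3(BJ)/def2-SVP. In each member C9, O3, C7, C2, C6 and C8 form a ring of six atoms at the transition state, with a boat shape. The group on C9 is one bond away from C8, an end of the forming bond. How long is C8-C6 at the saddle point? C8-C6 at the transition state of the 4-nitrophenyl member, 2.39 Å, is shorter than that bond at the transition state of the phenoxy member, 2.55 Å.

O3, the other neighbour of C9, carries the breaking bond. The optimised structures have O3-C7 at 1.94 Å at the transition state of the 4-nitrophenyl member and O3-C7 at 1.91 Å at the transition state of the phenoxy member. Which bond has come further in each member? O3-C7 is further along than C8-C6 at the transition state of the 4-nitrophenyl member, and at the transition state of the phenoxy member, C8-C6 is less advanced than O3-C7. Where does each saddle point stand on the path? The transition state of the 4-nitrophenyl member is central, and the transition state of the phenoxy member is early.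

Where does the step end? The reaction energy in electronic energy between the reactant and the product, each at its lowest located minimum at ωB97M-V/def2-TZVP//B3LYP-D3(BJ)/def2-SVP in the gas phase for the phenoxy member, -33.5 kcal/mol, is lower than that for the 4-nitrophenyl member, -19.7 kcal/mol.

And the charges on the reacting atoms? The two members are about the same in the charge on O3, the charge on C7 and the charge on C6, all at the transition state. What differs is C8: the charge on C8 at the transition state of the 4-nitrophenyl member, -0.32 e, is more positive than that at the transition state of the phenoxy member, -0.37 e. Does the charge on C8 go along with the barrier here?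

In this pair the lower barrier in electronic energy above the reactant at its lowest located minimum at ωB97M-V/def2-TZVP//B3LYP-D3(BJ)/def2-SVP in the gas phase goes with the more negative charge on C8 at the transition state.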